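This case has two partners, and the drawn structures already say which groups stand at the reacting atoms. In one partner, `CC(C)/[CH:8]=[S+:5]/[O-:1]`, C8 carries an isopropyl group and one hydrogen and is doubly bonded to S5. S5 bears a formal positive charge, and O1, singly bonded to S5, bears a formal negative charge. In the other partner, `C[C:3]#[C:6]c1ncco1`, C3 and C6 are the two ends of a triple bond. C3 carries a methyl group, and C6 carries an oxazole ring, a five-membered ring with one nitrogen and one oxygen.

The step as drawn is `CC(C)/[CH:8]=[S+:5]/[O-:1].C[C:3]#[C:6]c1ncco1>>CC(C)[C@H:8]1[S:5][O:1][C:3](C)=[C:6]1c1ncco1`.

The step drawn here, read from left to right, is a 1,3-dipolar cycloaddition of a sulfine (a thiocarbonyl oxide) to an alkyne.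

Two bonds form, C8-C6 and O1-C3. C8, the carbon with the isopropyl group, becomes bonded to C6, the alkyne carbon with the oxazole ring, and O1 becomes bonded to C3, the alkyne carbon with the methyl group. C8, S5, O1, C3 and C6 then make up a five-membered ring in the drawn product. S5 keeps both of its neighbours, C8 and O1, as ring neighbours. C8-S5 is double on the left and single on the right, and C6-C3 is triple on the left and double on the right. S5-O1 is drawn single on both sides.

The drawn structures state the two ends of this step and say nothing about the path between them. For that path, the bond orders are of Wiberg's kind, in the IAO basis and the charges are IAO charges.

Four matters are open. Where along the path does the transition state lie? How high is it? Do C8-C6 and O1-C3 change together, or one after the other? How many stages does the path have?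

For the energies that answer these questions, energies are given in electronic energy at B3LYP-D3(BJ)/def2-SVP in the gas phase, unless something else is named, and a barrier is counted from the complex of the two partners.

The atoms to watch are the two pairs that are bonded in the drawn product, C8 with C6 and O1 with C3. 1% into the stretch of the path in which the bonds change, the electronic energy at B3LYP-D3(BJ)/def2-SVP in the gas phase stands at 10.0 kcal/mol above the complex of the two partners; C8-C6 is 2.75 Å long (bond order 0.05), O1-C3 is 2.54 Å long (0.06).

Where, then, does the highest point of the path lie? The transition state comes at 41% of the stretch of the path in which the bonds change. For the climb to that saddle point, the calculation finds a barrier in electronic energy above the complex of the two partners at B3LYP-D3(BJ)/def2-SVP in the gas phase that comes to 18.2 kcal/mol. Beside it stands a barrier in electronic energy above the complex of the two partners at ωB97M-V/def2-TZVP//B3LYP-D3(BJ)/def2-SVP in the gas phase that comes to 24.9 kcal/mol.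

How do the two new bonds stand against each other at this saddle point? At the transition state, C8-C6 and O1-C3 are about equally far along. And how far have the bond changes come there as a whole? Judged by how far the bond changes have come, the transition state is early. What of the number of stages? The path has a single stage.

What of the whole stretch, taken bond by bond? C8-C6 is half changed at 55% of the stretch of the path in which the bonds change, and O1-C3 is half changed at 56% of that stretch.

Beyond the saddle point, the same two pairs of atoms are the ones to look at. 50% into the stretch of the path in which the bonds change, the electronic energy at B3LYP-D3(BJ)/def2-SVP in the gas phase stands at 17.0 kcal/mol above the complex of the two partners; C8-C6 is 2.26 Å long (bond order 0.41), O1-C3 is 1.96 Å long (0.44). At 50% of that stretch the path is not yet at its end: the energy there lies 77.6 kcal/mol above the minimum at the product end of the path. The step as a whole has a reaction energy in electronic energy between the minima at the two ends of the path at B3LYP-D3(BJ)/def2-SVP in the gas phase that comes to -60.6 kcal/mol. The def2-SVP basis is too small for the bonds of oxidised sulfur. On the same geometries the more reliable ωB97M-V/def2-TZVP gives this step a reaction energy of -52.2 kcal/mol.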